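Which bonds have to be made and broken in `[H]/[N:9]=[C:7](/C)[CH2:1][CH:8](O)[OH:2]>>O[CH:8]=[O:2].C[C:7]([NH2:9])=[CH2:1]`? N9-H2 has to form, and O2-H2 and C8-C1 have to break.

Steps of two public data sets, computed anew, with the same pattern of forming, breaking and order-changing bonds between the same elements make up its class.

What does the reactant consist of? It is a single molecule, an open chain of four carbon atoms that carries an imine in its middle and a geminal diol at its end.

What sits at the reacting atoms beyond the bonds of the class? C7 carries a methyl group and stands in a double bond to N9, which bears one hydrogen besides. C1 is a methylene group between C7 and C8. C8 bears one hydrogen, a hydroxyl group that has no bond on the list of changes, and O2, which holds H2.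

Which atoms take part? The reacting atoms are H2, O2, C8, C1, C7 and N9, and at the saddle point they form a ring of six atoms.

What becomes of C8-O2, C1-C7 and C7-N9? C8-O2 rises to a double bond. C1-C7 rises to a double bond. C7-N9 drops to a single bond.

What comes out of the step? Two molecules do: formic acid, with its new carbonyl group at C8, and an enamine, with a new carbon-carbon double bond that ends in a methylene group and an amino group that now bears H2.

Does anything carry a charge as drawn? Nothing does: the reactant and both products are neutral, and none of the three contains a ring.

Gas phase, electronic energies, barriers from the minimum at the reactant end of the path; the geometries come from B3LYP-D3(BJ)/def2-SVP.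

This step's barrier reads 34.8 kcal/mol at M06-2X/def2-TZVP and 35.5 kcal/mol at ωB97M-V/def2-TZVP, a move by +0.7 kcal/mol.

In its class, 31 steps computed alike, the same change comes to +0.5 kcal/mol in the median and to between -0.1 kcal/mol and +1.4 kcal/mol in eight of ten: this step lies inside that span.

A small median move, +0.5 kcal/mol: what counts on a next step of this class computed alike is the allowance, 0.9 kcal/mol around the barrier at M06-2X/def2-TZVP with the median added: it held in eight of ten or more of these steps.

For this step the sum is 35.3 kcal/mol and the barrier at ωB97M-V/def2-TZVP 35.5 kcal/mol: 0.2 kcal/mol apart, within the allowance; without the median added the miss is 0.7 kcal/mol; this step is one of the 31 steps counted.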